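`O=[C:9]=[CH:7]F.CCC(C)=[C:8]=[O:3]`

We have two bonds to make, C7-C8 and C9-O3, and two double bonds that give way. C7-C9 is the carbon-carbon double bond of `O=[C:9]=[CH:7]F`, and it drops to a single bond. C8-O3 is the carbon-oxygen double bond of `CCC(C)=[C:8]=[O:3]`, and it drops to a single bond as well. One new bond joins two carbons; the other joins a carbon to an oxygen.

Let us put on the board who carries what. In `O=[C:9]=[CH:7]F`, C7 bears the fluorine and a hydrogen, and C9 is the central carbon of the ketene, holding its oxygen. In `CCC(C)=[C:8]=[O:3]`, C8 is the central carbon of the ketene and O3 is its oxygen, while the carbon at the other end of the chain of double bonds carries a methyl and an ethyl group.

Now the right-hand side. The drawn product `CC/C(C)=[C:8]1/[O:3][C:9](=O)[C@@H:7]1F` holds a four-membered ring. Going round it we meet C7, C8, O3 and C9, and so return to C7. The outer oxygen stays on C9, the fluorine and hydrogen stay on C7, and C8 keeps its double bond to the carbon with the methyl and ethyl groups.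

The step drawn here, read from left to right, is a [2+2] cycloaddition of two ketenes to a 4-alkylidene beta-lactone (the diketene type).

That leaves three things open for us. Where on the path does the transition state lie? How high does it stand? And do the two new bonds change together, or one after the other?

We need our conventions on the board at this stage: the level is B3LYP-D3(BJ)/def2-SVP in the gas phase and the energies are given in electronic energy, unless something else is named; a barrier is counted from the complex of the two partners. Likewise, the bond orders are of Wiberg's kind, in the IAO basis.

Take the position of the transition state. The transition state comes at 29% of the stretch of the path in which the bonds change. Judged by how far the bond changes have come, the transition state is early.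

Next, the height of that saddle point. The calculation gives a barrier of 16.6 kcal/mol in electronic energy above the complex of the two partners at B3LYP-D3(BJ)/def2-SVP in the gas phase. Right beside it stands a barrier of 17.1 kcal/mol in electronic energy above the complex of the two partners at ωB97M-V/def2-TZVP//B3LYP-D3(BJ)/def2-SVP in the gas phase.

Now we pass the saddle point and go to the middle of the stretch. Our eyes stay on the two contacts between the molecules, the one from C7 to C8 and the one from C9 to O3, and we read each distance beside its bond order. 50% into the stretch of the path in which the bonds change, the electronic energy at B3LYP-D3(BJ)/def2-SVP in the gas phase stands at 7.3 kcal/mol above the complex of the two partners; C7-C8 is 1.77 Å long (bond order 0.70), C9-O3 is 1.91 Å long (0.44).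

How do the two new bonds run against each other over the whole stretch? Along the path the bonds change in one stage. Along the path C9-O3 lags behind C7-C8. Placing each new bond on the stretch, C7-C8 is half changed at 37% of the stretch of the path in which the bonds change, and C9-O3 is half changed at 54% of that stretch.

We turn now to the close of the stretch and look at the same two contacts between the four ring atoms, again each distance with its bond order. 99% into the stretch of the path in which the bonds change, the electronic energy at B3LYP-D3(BJ)/def2-SVP in the gas phase stands at 24.7 kcal/mol below the complex of the two partners; C7-C8 is 1.52 Å long (bond order 0.95), C9-O3 is 1.41 Å long (0.94). At 99% of that stretch the path is not yet at its end: the energy there lies 13.9 kcal/mol above the minimum at the product end of the path. The step as a whole has a -38.6 kcal/mol reaction energy in electronic energy between the minima at the two ends of the path at B3LYP-D3(BJ)/def2-SVP in the gas phase.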